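Start with the groups at the reacting atoms in `O=[C:8]1[O:5][CH2:1][C@H:9]1OC(F)(F)F>>O=[C:8]=[O:5].FC(F)(F)O[CH:9]=[CH2:1]`: a carbonyl at C8, a trifluoromethoxy group at C9, and a methylene at C1. As drawn, from left to right, this step is a loss of carbon dioxide from a beta-lactone ([2+2] cycloreversion to an alkene). The reactant `O=[C:8]1[O:5][CH2:1][C@H:9]1OC(F)(F)F` has a four-membered ring of C8, O5, C1 and C9. C8 holds a double bond to its outer oxygen and single bonds to O5 and C9. O5 is the ring oxygen, joined to C1. C9 carries one hydrogen beside the oxygen of the trifluoromethoxy group, and it is the one stereocentre of the molecule as drawn. The three fluorines stand on the carbon of that group, two bonds from C9. Two bonds break, C9-C8 and C1-O5. O5-C8 rises to a double bond, and the product `O=[C:8]=[O:5]` has C8 between its two oxygens. C9-C1 rises to a double bond in `C=COC(F)(F)F`, the alkene. A solvent model enters by single points alone, on the geometries optimised in the gas phase; the zero of every barrier is the reactant at its lowest located minimum; one level serves throughout, B3LYP-D3(BJ)/def2-SVP, and the energies are electronic. This step has a barrier of 43.1 kcal/mol in the gas phase and one of 42.7 kcal/mol in a conductor-like polarizable continuum model of toluene, a shift of -0.4 kcal/mol with the change of medium. Taking the 172 counted steps of the class together, this change of medium moves the barrier by -2.1 kcal/mol in the median; -3.5 kcal/mol to -0.3 kcal/mol covers eight of ten steps; this step is one of the counted; it lies within that span. Where a further step of this class comes in, the barrier in the conductor-like model of toluene is estimated as the one in the gas phase less 2.1 kcal/mol, in most cases within 1.8 kcal/mol, the span's greatest distance from the median; no error of a continuum model is in that margin, only the spread of the shift; with 1.8 kcal/mol of margin on 2.1 kcal/mol, eight cases of ten share the sign of the shift, while its size runs from -3.5 kcal/mol to -0.3 kcal/mol. Worked through for this step, 43.1 kcal/mol less 2.1 kcal/mol equals 41.0 kcal/mol; the calculation in the conductor-like model of toluene gives 42.7 kcal/mol; the two lie 1.7 kcal/mol apart, inside the margin; the barrier in the gas phase, left as it is, lies 0.4 kcal/mol from the value computed in the conductor-like model of toluene: nearer than the rule's estimate.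

How often such an estimate holds was counted on some computed cases of the class; for further cases it may hold less often.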